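As drawn, the reactant `FC(F)(F)C(F)(F)[C:3](COC/[CH:6]=[CH:5]/[CH:7]=[CH2:8])=[CH2:4]` carries a pentafluoroethyl group on C3, next to the terminal methylene carbon C4, and the product is `FC(F)(F)C(F)(F)[C@:3]12COC[C@H:6]1[CH:5]=[CH:7][CH2:8][CH2:4]2`.

The step drawn here, read from left to right, is an intramolecular Diels-Alder reaction.

In the reactant, C3 also bears a methylene group that leads to the ether oxygen, and a second methylene group on the other side of that oxygen is attached to C6. This tether of three atoms links C3 to C6, so the diene and the alkene of C3 and C4 belong to one molecule. C6 carries one hydrogen and opens the diene, a chain of the four carbons C6, C5, C7 and C8, with double bonds between C6 and C5 and between C7 and C8. The double bond at C6 is drawn trans, and C8 is a terminal methylene carbon.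

On the product side there are two new bonds. C8-C4 forms between the two terminal methylene carbons, and C6-C3 forms between the two carbons that carry the tether. No atom leaves its partner in this step. C4-C3 drops to a single bond, C8-C7 drops to a single bond, C5-C6 drops to a single bond, and C7-C5 rises to a double bond.

The product is bicyclic, with a six-membered carbocycle and a five-membered ring that contains the oxygen. The two rings share C6-C3. In the product, C3 bears the pentafluoroethyl group, a ring methylene group of the tether, C4 and C6, while C6 bears one hydrogen, the other methylene group of the tether, C5 and C3. Both are drawn as stereocentres.

A reaction energy is the difference between the reactant and the product, each at its lowest located minimum; the comparison is of electronic energies in the gas phase; the two levels differ in how the energy is computed, not in the structures: the geometries are those of B3LYP-D3(BJ)/def2-SVP.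

At M06-2X/def2-TZVP this step's reaction energy is -37.7 kcal/mol; at ωB97M-V/def2-TZVP it is -41.0 kcal/mol: the reaction energy shifts by -3.3 kcal/mol.

In this class, with 360 steps counted, the median shift is -3.2 kcal/mol and eight of ten fall between -4.0 kcal/mol and -2.5 kcal/mol; among those counted, this step lies inside that span.

Given a further step of the class, take 3.2 kcal/mol off its reaction energy at M06-2X/def2-TZVP to estimate the one at ωB97M-V/def2-TZVP, usually to within 0.8 kcal/mol (how far that span reaches from its median); the margin is on the shift between the two levels alone, not on how accurate either level is.

This step by the rule: -37.7 kcal/mol less 3.2 kcal/mol comes to -40.9 kcal/mol, against -41.0 kcal/mol at ωB97M-V/def2-TZVP; the difference, 0.1 kcal/mol, is inside the margin.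

How often such an estimate holds was counted on some computed cases of the class; for further cases it may hold less often.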